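Student: When somebody quotes "the barrier" of this cycloaddition, which number is meant?

Tutor: Let us begin with the structures. In the diene `Cl/[CH:8]=[CH:5]/[CH:3]=[CH2:1]` a chlorine atom sits on C8, one end of the four-carbon chain, while C1 at the other end is a plain methylene. In the alkene `NC(=O)[CH:2]=[CH2:7]` the primary amide group sits on C2, and C7 is the unsubstituted methylene end. The product `NC(=O)[C@H:2]1[C@H:8](Cl)[CH:5]=[CH:3][CH2:1][CH2:7]1` is a six-membered ring in which the chlorine-bearing carbon and the amide-bearing carbon are neighbours. Two bonds form, C1-C7 and C8-C2. C3-C5 rises to a double bond, while C1-C3, C5-C8 and C2-C7 drop to single bonds. At the saddle point the reacting atoms form a ring of six atoms, with the diene s-cis and the approach exo. How high is that saddle point, and counted in what?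

A convention comes before any value: energies are given in electronic energy at ωB97M-V/def2-TZVP//B3LYP-D3(BJ)/def2-SVP in the gas phase, unless something else is named, and a barrier is counted from the separated molecules. In that convention the computed climb is a barrier of 15.7 kcal/mol in electronic energy above the separated molecules at ωB97M-V/def2-TZVP//B3LYP-D3(BJ)/def2-SVP in the gas phase.

Now walk through the kinds of energy. With the vibrational ground level included, the same saddle point shows a barrier of 18.0 kcal/mol in electronic energy with zero-point energy above the separated molecules at ωB97M-V/def2-TZVP//B3LYP-D3(BJ)/def2-SVP in the gas phase. The enthalpy of activation is the difference in heat content, thermal terms included, between the transition state and the chosen starting point. For our step it appears as a barrier of 16.9 kcal/mol in enthalpy above the separated molecules at ωB97M-V/def2-TZVP//B3LYP-D3(BJ)/def2-SVP in the gas phase. What happens on the way to free energy? Here going from electronic energy to free energy (harmonic, 1 atm) at B3LYP-D3(BJ)/def2-SVP in the gas phase raises the barrier, counted from the separated molecules, by 15.7 kcal/mol. The resulting quantity is a barrier of 31.4 kcal/mol in free energy (harmonic, 1 atm) above the separated molecules at ωB97M-V/def2-TZVP//B3LYP-D3(BJ)/def2-SVP in the gas phase. Treating the low modes differently leads to a barrier of 31.9 kcal/mol in free energy (low modes after Grimme, 1 atm) above the separated molecules at ωB97M-V/def2-TZVP//B3LYP-D3(BJ)/def2-SVP in the gas phase. Changing the standard state of the harmonic value leaves us with a barrier of 29.5 kcal/mol in free energy (harmonic, 1 M) above the separated molecules at ωB97M-V/def2-TZVP//B3LYP-D3(BJ)/def2-SVP in the gas phase.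

That leaves the starting point of the count. The two partners can form a complex on their way to the saddle point, and that complex is a zero of its own. From it the calculation finds a barrier of 19.1 kcal/mol in electronic energy above the complex of the two partners at ωB97M-V/def2-TZVP//B3LYP-D3(BJ)/def2-SVP in the gas phase. In free energy the same zero yields a barrier of 23.1 kcal/mol in free energy (harmonic, 1 M) above the complex of the two partners at ωB97M-V/def2-TZVP//B3LYP-D3(BJ)/def2-SVP in the gas phase. How far apart do the two zeros lie at the level of the geometry? There, counted from the complex of the two partners the barrier in electronic energy at B3LYP-D3(BJ)/def2-SVP in the gas phase is 5.7 kcal/mol higher than counted from the separated molecules. The depth of the complex is no sharp number here: in a double-zeta basis close partners borrow each other's basis functions, and that lowers both the complex and the transition state by a few kcal/mol against the separated molecules.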